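Notes to self on the loss of carbon monoxide from `[H]/N=C/N(C)C=O`, written so I can redo the estimate later with nothing but the drawing.

The forecaster pictured a cyclic hydrogen shift on seeing the structures. It reasoned that the hydrogen would travel across a closed arrangement of the reacting atoms while the pi system of the chain would move over by one bond. The forecaster thought that such a cyclic route should be easier than a direct shift of hydrogen within an isolated formyl group. For the height of the barrier, the forecaster reasoned that cutting the formyl carbon away from its nitrogen would cost delocalisation of the nitrogen lone pair, and that the carbon would have to rehybridise toward a linear fragment. Against this, it reasoned that the receiving nitrogen should be basic and well placed, and that the products should be stable. From that balance the forecaster expected a barrier of the kind usual for fragmentations of this cyclic type. The forecaster assumed that the two sides of the reaction should lie close in energy, so it expected a central transition state. For the geometry, the forecaster thought the hydrogen should sit roughly midway, so the bond from carbon to hydrogen would be stretched but still there. The bond from formyl carbon to nitrogen was expected to be elongated beyond an amide bond while still short of dissociation.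

Now what the drawing itself fixes. The labelled reaction is `[H]/[N:1]=[CH:2]/[N:9](C)[CH:5]=[O:7]>>[O+:7]#[C-:5].C/[N:9]=[CH:2]/[NH2:1]`. H5 starts on the formyl carbon C5 and ends on the imine nitrogen N1, so C5-H5 breaks and N1-H5 forms. N9 carries the methyl group and the formyl group, and N9-C5 breaks to release `[C-:5]#[O+:7]`, with C5-O7 going from a double to a triple bond. What remains is `C/[N:9]=[CH:2]/[NH2:1]`, where the double bond of the chain is drawn on the N9 side of C2 and N1 bears two hydrogens. At the saddle point five of the six named atoms form a ring, namely N1, C2, N9, C5 and H5. O7 hangs outside that ring on C5.

Geometry comes next, starting with the hydrogen. In the optimised structures I find C5-H5 measuring 1.11 Å at the reactant end of the path and C5-H5 measuring 1.52 Å at the transition state. On that distance, the forecast of 1.40 Å for C5-H5 came out 0.12 Å too short, which counts as a hit. The partner contact on the receiving side shows N1-H5 measuring 1.23 Å, to be set against N1-H5 measuring 1.02 Å at the product end of the path. Then the bond that lets the carbon fragment go: the calculation has N9-C5 measuring 1.39 Å at the reactant end of the path and N9-C5 measuring 1.63 Å at the transition state. The forecast of 1.80 Å for N9-C5 came out 0.17 Å too long.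

What moves at the saddle point? The structure has a single imaginary frequency of 1322i cm-1. Within that mode, C5-H5 makes up 53% of the stretching of the three forming and breaking bonds in the imaginary mode, and N1-H5 makes up 45% of the stretching of the three forming and breaking bonds in the imaginary mode. By contrast, N9-C5 makes up 2% of the stretching of the three forming and breaking bonds in the imaginary mode.

How far has each bond come? One convention to note here: by bond order is meant the Wiberg bond order in the IAO basis, by charge the IAO charge, at B3LYP-D3(BJ)/def2-SVP. For the two bonds to hydrogen, C5-H5 stands at 57% of its change in bond order at the transition state, and N1-H5 stands at 57% of its change in bond order. For the third bond, N9-C5 stands at 34% of its change in bond order. As a check on the raw values, the bond order of N9-C5 at the transition state, 0.76, is larger than that of C5-H5, 0.39. The chain itself shows a C2-N1 bond order of 1.51 at the transition state and an N9-C2 bond order of 1.41. Over the set, the three forming and breaking bonds have made 49% of their change in bond order on average. Concerning the place of the saddle point, the blind forecast that the transition state would be central holds: this is a central transition state.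

Energies close these notes. The convention: the level is ωB97M-V/def2-TZVP//B3LYP-D3(BJ)/def2-SVP in the gas phase and the energies are given in electronic energy, unless something else is named; a barrier is counted from the minimum at the reactant end of the path. The two ends of the path are separated by a reaction energy of 8.2 kcal/mol in electronic energy between the minima at the two ends of the path at ωB97M-V/def2-TZVP//B3LYP-D3(BJ)/def2-SVP in the gas phase. At this level, the step is more uphill than the forecaster assumed in placing the two sides close in energy. One treatment yields a barrier of 42.1 kcal/mol in electronic energy above the minimum at the reactant end of the path at B3LYP-D3(BJ)/def2-SVP in the gas phase. A second functional yields a barrier of 44.1 kcal/mol in electronic energy above the minimum at the reactant end of the path at M06-2X/def2-TZVP//B3LYP-D3(BJ)/def2-SVP in the gas phase. The value I keep for reference is a barrier of 43.3 kcal/mol in electronic energy above the minimum at the reactant end of the path at ωB97M-V/def2-TZVP//B3LYP-D3(BJ)/def2-SVP in the gas phase. For the climb, the blind forecast of 45.0 kcal/mol for the barrier in electronic energy above the minimum at the reactant end of the path at ωB97M-V/def2-TZVP//B3LYP-D3(BJ)/def2-SVP in the gas phase came out 1.7 kcal/mol too high, which counts as a hit.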